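The groups around the reacting atoms can be read off the drawing: `c1(Cc2c(O)ccc(OC[CH:1]=[CH2:9])[c:2]2)c2oc(cc(=O)c2c(O)cc1O)-c1ccccc1>>o1c(cc(c2c1c(Cc1[c:2]3c(OC[CH:1][CH2:9]3)ccc1O)c(O)cc2O)=O)-c1ccccc1`. C2 is a ring carbon that carries the radical and no hydrogen. One of its ring neighbours bears the allyloxy oxygen, and the other bears the methylene bridge to the second ring system. That oxygen is joined through a methylene to C1, which carries one hydrogen and is double-bonded to C9, the terminal methylene carbon. The change drawn is an attack of an aryl radical on an allyl group that closes a six-membered ring.

Which bonds have to change? C9-C2 forms, and no bond breaks as drawn. C9-C1 becomes a single bond, and in the product C1 carries the radical.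

How far apart are C2 and C9 at the saddle? The calculation returns C9-C2 at 2.34 Å at the saddle, set beside C9-C2 at 1.52 Å at the path's product end.

What of the bond between C1 and C9? The computed structures give C9-C1 of length 1.32 Å at the path's start, a C9-C1 distance of 1.35 Å at the transition state and a C9-C1 distance of 1.48 Å at the product end of the path.

How high is the step? For the energies, gas-phase electronic energy is meant, measured from the reactant-side minimum. The neural network potential OrbMol v2 supplied both geometries and energies. The calculation puts the step at a barrier of 6.4 kcal/mol. A single starting conformer underlies the barrier.

Where does it finish, seen from the reactant? For this step the computed result is a -37.7 kcal/mol reaction energy, between the minima at either end. The potential was fitted to ωB97M-V in def2-TZVPD.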